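The bonds to be made and broken can be read off `FC(F)(F)c1ccc([C@@H:8]2[CH:7]=[CH:6][CH2:1]2)cc1>>FC(F)(F)c1ccc(/[CH:8]=[CH:7]/[CH:6]=[CH2:1])cc1`. The step drawn here, read from left to right, is an electrocyclic ring opening of a cyclobutene. C8-C1 breaks, the one bond lost in the step. The other three changes are changes of order: C8-C7 rises to a double bond, C6-C1 rises to a double bond, and C7-C6 drops to a single bond. All three join atoms that are bonded in the reactant already, so the step makes no bond between atoms that were apart.

The reactant is a cyclobutene with one substituent. Its four-membered ring is made of the carbons C8, C7, C6 and C1. C7 and C6 carry the ring's double bond, each bearing one hydrogen and no substituent. C1 is a methylene carbon with two hydrogens. C8 is the substituted ring carbon: it bears one hydrogen and a benzene ring, and it is a stereocentre as drawn. The benzene ring carries a trifluoromethyl group para to C8. No bond of that group or of the benzene ring stands among the bonds that change.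

The product is an open-chain conjugated diene made of the same four carbons. C8 is now a vinylic carbon bearing the aryl group, on a double bond drawn trans, and C1 is a terminal methylene end.

Electronic energies in the gas phase, barriers from the reactant at its lowest located minimum; both levels on geometries from B3LYP-D3(BJ)/def2-SVP. 27.7 kcal/mol at B3LYP-D3(BJ)/def2-SVP, 31.8 kcal/mol at ωB97M-V/def2-TZVP: this step's barrier moves by +4.1 kcal/mol between the two. Of its class 208 steps are computed alike: for them that move has a median of +3.4 kcal/mol, and eight of ten lie between +1.7 kcal/mol and +4.7 kcal/mol: this step lies inside that span. A next step of this class computed alike: its barrier at B3LYP-D3(BJ)/def2-SVP plus the class's median, give or take 1.7 kcal/mol, is what to expect at ωB97M-V/def2-TZVP: it held in eight of ten or more of these steps. On this step itself 27.7 kcal/mol with the median added gives 31.1 kcal/mol, 0.7 kcal/mol from the 31.8 kcal/mol at ωB97M-V/def2-TZVP: within that allowance.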